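`N[C:12](=[O:11])[CH:1](N)[C:10](N)=O>>N/[C:12]([O:11][C:10](N)=O)=[CH:1]/N` is the first reaction; `CC1(N)N[CH:3](C)[CH:7]1[OH:4]>>CC(N)(N[CH2:3]C)[CH:7]=[O:4]` is the second reaction. Which barrier is the higher, that of the carbamoyl group's shift from carbon to oxygen or that of the opening of the hydroxyl-bearing four-membered ring, and how far does the gap between them move on the way from electronic energy to free energy?

The first reaction starts from a chain of three carbon atoms. The central atom, C1, carries an amino group and one hydrogen, and it stands between the two carbonyl carbons C10 and C12. Each of these bears an amino group of its own and a doubly bonded oxygen, and the molecule is a diamide with a third amino group on the carbon between its two amide groups. The oxygen on C12 is O11; the oxygen on C10 carries no label, and its double bond to C10 is drawn on both sides of the arrow. Across the arrow, C1-C10 breaks and C10-O11 forms. The carbon C10 swaps one neighbour for another, C1 for O11, and it takes its amino group and its carbonyl oxygen along. A whole carbamoyl group has moved from carbon to oxygen. C1-C12 rises to a double bond, and C12-O11 drops to a single bond. The carbonyl group at C12 is gone at the end of the drawing. O11 has gone from one neighbour to two, and it now bridges C12 and C10. The product holds two things that the reactant lacks: a carbon-carbon double bond with an amino group on each of its ends, and a carbamate group built from O11, C10, its carbonyl oxygen and its amino group. No hydrogen moves: seven bonds to hydrogen stand on the left, six to the nitrogens of the three amino groups and one at C1, and the same seven stand on the right. C1, C10, O11 and C12 are the reacting atoms, and in the transition state they form a ring of four atoms.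

The second reaction starts from a saturated four-membered ring of three carbons and one nitrogen. Round the ring from the nitrogen, which bears one hydrogen, come C3, then C7, then an unlabelled carbon that closes back to the nitrogen. C3 carries a methyl group and one hydrogen. C7 carries one hydrogen and a hydroxyl group, made up of O4 and H4. The unlabelled ring carbon carries a methyl group and an amino group, and it has no hydrogen. Across the arrow, O4-H4 breaks and C3-H4 forms: the hydrogen H4 passes from oxygen to carbon. C3-C7 breaks as well, and the ring opens. C7-O4 rises to a double bond. C3 ends with two hydrogens and a methyl group, the methylene carbon of an ethyl group on the nitrogen. C7 ends as an aldehyde carbon, still bonded to the unlabelled carbon and still holding its own hydrogen. O4 has gone from two neighbours to one. The product is an open chain: one carbon bears a methyl group, an amino group, an ethylamino group and the aldehyde group. Twelve bonds to hydrogen stand on the left and twelve on the right, and one of them has changed its atoms, a bond from oxygen on the left, a bond from carbon on the right. C3, C7, O4 and H4 are the reacting atoms, and in the transition state they form a ring of four atoms as well. That ring holds O4 and H4, and it is distinct from the ring of the drawing.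

Both molecules hold eight heavy atoms: three carbons, three nitrogens and two oxygens in the first reaction, five carbons, two nitrogens and one oxygen in the second. In each drawing one carbon-carbon bond breaks, and no nitrogen atom is among the named atoms. The carbonyl count runs in opposite ways: the first reaction starts with two carbonyl groups and ends with one, the second starts with none and ends with one. The first reaction has no ring on either side of the arrow; the second has one on the left and none on the right. What travels is a carbamoyl group in the first reaction and a single hydrogen atom in the second. Across the pair, in the second reaction a hydrogen is among the atoms whose bonds form or break, in the first reaction none is; both start from one molecule and end as one; the two are paired because their electronic barriers lie within 5.0 kcal/mol, their heavy atoms within three, they share no molecule and are not of one class.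

The level is ωB97M-V/def2-TZVP on geometries from B3LYP-D3(BJ)/def2-SVP in the gas phase throughout; each barrier is counted from the minimum at the reactant end of the path. Temperature 298.15 K; zero-point and thermal terms from a frequency calculation at B3LYP-D3(BJ)/def2-SVP. Each product is an isomer of its reactant: the atoms on the left of each arrow are the atoms on the right. The first reaction's barrier in kcal/mol: electronic energy 74.4; with zero-point energy 72.4; enthalpy 72.4; free energy (harmonic, 1 atm) 72.7; free energy (low modes after Grimme, 1 M) 72.6. The second reaction's barrier in kcal/mol: electronic energy 77.9; with zero-point energy 73.9; enthalpy 73.6; free energy (harmonic, 1 atm) 74.3; free energy (low modes after Grimme, 1 M) 74.1. The drawings carry no formal charge on any atom. Moving the standard state from 1 atm to 1 M leaves both free-energy barriers as they are: in each reaction one species goes in and one saddle point comes out. What is left of the last step once the standard state is set aside, -0.1 in the first reaction and -0.2 kcal/mol in the second, is the low modes' treatment after Grimme.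

In electronic energy the second reaction's barrier is the higher by 3.5 kcal/mol, in free energy (low modes after Grimme, 1 M) by 1.5 kcal/mol: the gap has shrunk by 2.0 kcal/mol. Zero-point energy changes the first reaction's barrier less the second's by +2.0, the step to enthalpy by +0.3, the step to free energy by -0.4 and the last step by +0.1 kcal/mol: +2.0 kcal/mol in all, from -3.5 kcal/mol in electronic energy to -1.5 kcal/mol in free energy (low modes after Grimme, 1 M); a plus raises the first reaction's barrier against the second's. No other step moves the gap as far as zero-point energy does; that step leads in 74 of every 100 pairs of this kind (a hydrogen at the changing bonds in one reaction alone; both from one molecule to one) drawn as this one is, computed alike, in which one step leads at all. Zero-point energy shifts the second reaction's barrier by -4.0 and the first reaction's by -2.0 kcal/mol; 2.0 kcal/mol lies between the two steps, and the lower one is the second reaction's. O4-H4 sits in the hydroxyl group on C7, a ring carbon of the second reaction's reactant as drawn. Above 2,500 cm-1 the first reaction has seven modes in the reactant and seven at the saddle point, the second twelve and eleven; in both the first count equals the number of bonds to hydrogen atoms; the second reaction has one such mode fewer at its saddle point and one bond to hydrogen that breaks, O4-H4; the first reaction has none fewer and none that breaks. For the carbamoyl shift and for the ring opening, with the stretches of the bonds to hydrogen on one side and everything else on the other, the first reaction's zero-point step has -0.2 from the modes above 2,500 cm-1 and -1.8 kcal/mol from all other modes together, the second's -5.8 and +1.8 kcal/mol: the part of the modes above 2,500 cm-1 is the lower in the second reaction, by 5.6 kcal/mol. Of the pair drawn above, the ring opening is the reaction that moves a hydrogen, and the zero-point step is the lower where a hydrogen is among the atoms whose bonds form or break, as in 79 of 100 pairs of this kind; here every pair of the kind is counted, whichever step leads, and only the two zero-point steps are compared. The modes above 2,500 cm-1 are the stretches of the bonds to hydrogen; in the second reaction the hydrogen whose bond breaks has no such stretch at the saddle point, and that stretch's zero-point energy comes off the barrier; the modes above 2,500 cm-1 put 5.6 kcal/mol between the two zero-point steps, and all other modes together take back 3.6 kcal/mol of it.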